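Start with what the drawing holds: `CC(=O)/[CH:7]=[N+:5](/C)[O-:8].C[C:1](C)=[CH:3]CC#N>>CC(=O)[C@@H:7]1[N:5](C)[O:8][C@@H:3](CC#N)[C:1]1(C)C`. C7 carries an acetyl group and is double-bonded to N5, which bears a methyl group and O8. C1 carries two methyl groups, and its neighbour C3 carries a cyanomethyl group. On the product side C7-C1 and O8-C3 are new bonds, while C7-N5 and C1-C3 drop to single bonds. The product holds a five-membered ring. As drawn, from left to right, this step is a 1,3-dipolar cycloaddition of a nitrone to an alkene.

What should such a step cost? The forecaster reasoned that the acetyl group would make C7 the electrophilic end of the dipole, and that the two methyl groups on C1 would make C3 the nucleophilic end of the alkene. The drawn regiochemistry would then join the two ends least matched, and it would build a quaternary carbon at C1 against the substituted C7. The forecaster expected a barrier above that of a simple nitrone with an unhindered alkene. For the overall change, the forecaster expected energy to be released as two pi bonds became two sigma bonds in a five-membered ring. It thought the two methyl groups on C1 and the lost conjugation between the acetyl group and the nitrone would reduce that gain.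

What has to be known next is how high the saddle point stands, and above which zero. This saddle point has the reacting atoms in a ring of five atoms and is endo, with the acetyl carbonyl group s-trans to the C7-N5 double bond. What follows is electronic energy at ωB97M-V/def2-TZVP on geometries from B3LYP-D3(BJ)/def2-SVP in the gas phase, with each barrier counted from the separated molecules, wherever nothing else is named. The calculation gives a barrier of 17.7 kcal/mol in electronic energy above the separated molecules at ωB97M-V/def2-TZVP//B3LYP-D3(BJ)/def2-SVP in the gas phase. As for the height of this climb, the blind forecast of 22.0 kcal/mol for the barrier in electronic energy above the separated molecules at ωB97M-V/def2-TZVP//B3LYP-D3(BJ)/def2-SVP in the gas phase lies 4.3 kcal/mol over the calculated value.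

Can that zero be taken for granted? Two partners may also start from the complex that they form. How far apart do the two zeros lie? Counted from the complex of the two partners the barrier in electronic energy at B3LYP-D3(BJ)/def2-SVP in the gas phase is 10.0 kcal/mol higher than counted from the separated molecules. One caution: in a basis of this size each partner borrows the other's basis functions once the two are close, which lowers the complex and the transition state by a few kcal/mol against the separated molecules (basis-set superposition). And what does the count from the complex come to with the energies used so far? The answer is a barrier of 24.9 kcal/mol in electronic energy above the complex of the two partners at ωB97M-V/def2-TZVP//B3LYP-D3(BJ)/def2-SVP in the gas phase.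

How much hangs on the method? Keep the structures fixed and change only the level. One set of structures, the saddle point and the minima on both sides as optimised at B3LYP-D3(BJ)/def2-SVP, gives a barrier in electronic energy above the separated molecules in the gas phase of 12.2 kcal/mol at B3LYP-D3(BJ)/def2-SVP, 18.3 kcal/mol at B3LYP-D3(BJ)/def2-TZVP, 17.1 kcal/mol at PBE0-D3(BJ)/def2-TZVP, 14.4 kcal/mol at ωB97X-D/def2-SVP and 17.7 kcal/mol at ωB97M-V/def2-TZVP. What does each level shift against the one that made the geometries? With B3LYP-D3(BJ)/def2-SVP as the reference, B3LYP-D3(BJ)/def2-TZVP//B3LYP-D3(BJ)/def2-SVP gives a barrier, counted from the separated molecules, that is 6.1 kcal/mol higher, in electronic energy in the gas phase. Likewise, with B3LYP-D3(BJ)/def2-SVP as the reference, PBE0-D3(BJ)/def2-TZVP//B3LYP-D3(BJ)/def2-SVP gives a barrier, counted from the separated molecules, that is 4.9 kcal/mol higher, in electronic energy in the gas phase. And with B3LYP-D3(BJ)/def2-SVP as the reference, ωB97X-D/def2-SVP//B3LYP-D3(BJ)/def2-SVP gives a barrier, counted from the separated molecules, that is 2.2 kcal/mol higher, in electronic energy in the gas phase.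

Where does the step lead? The step has a reaction energy that comes to -13.5 kcal/mol in electronic energy between the minima at the two ends of the path at B3LYP-D3(BJ)/def2-SVP in the gas phase. The calculation also has a reaction energy that comes to -21.9 kcal/mol in electronic energy between the minima at the two ends of the path at ωB97M-V/def2-TZVP//B3LYP-D3(BJ)/def2-SVP in the gas phase. It likewise holds a reaction energy that comes to -33.3 kcal/mol in electronic energy between the separate, relaxed molecules of the two sides at ωB97M-V/def2-TZVP//B3LYP-D3(BJ)/def2-SVP in the gas phase. The blind forecast of -24.0 kcal/mol for the reaction energy in electronic energy between the separate, relaxed molecules of the two sides at ωB97M-V/def2-TZVP//B3LYP-D3(BJ)/def2-SVP in the gas phase lies 9.3 kcal/mol over the calculated value.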